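Look first at what sits on and around the reacting atoms. The reactant `O=[N+]([O-])c1ccc([C:8]2=[CH:9][CH:5]=[CH:3]C[CH2:1]2)cc1` has a six-membered carbon ring with two double bonds. C8 carries the nitrophenyl group. Next to C8 on one side stands C1, a saturated carbon that bears H1. On the other side the chain runs from C8 through C9 and C5 to C3. One methylene carbon links C3 back to C1. What has to happen to reach `O=[N+]([O-])c1ccc([C:8]2=[CH:1]C[CH2:3][CH:5]=[CH:9]2)cc1`? H1-C1 breaks and H1-C3 forms. C1-C8 rises to a double bond, and C8-C9 drops to a single bond. C9-C5 rises to a double bond, and C5-C3 drops to a single bond. The nitrophenyl group stays on C8 throughout.

How high would you place the climb from the drawings alone? A forecaster who saw only the structures pictured a hydrogen shift from one end of the diene to the other in one pericyclic event. It reasoned that the shared methylene neighbour would keep C1 and C3 near each other. It also thought that a six-membered carbocycle should be less well prepared for the transfer than a five-membered one, so it expected a barrier above that of the five-ring cases. The forecaster argued that the nitrophenyl group could stabilise the delocalised transition state, so it expected a small deduction. For the reaction energy, the forecaster mistakenly assumed that the product would keep the aryl group joined to one isolated double bond only (that bond is in fact part of a conjugated diene), and it expected this supposed loss of conjugation to tip the balance toward the reactant.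

Now you need a convention: the level is ωB97M-V/def2-TZVP//B3LYP-D3(BJ)/def2-SVP in the gas phase and the energies are given in electronic energy, unless something else is named; a barrier is counted from the reactant at its lowest located minimum. For this hydrogen transfer the calculation finds a barrier in electronic energy above the reactant at its lowest located minimum at ωB97M-V/def2-TZVP//B3LYP-D3(BJ)/def2-SVP in the gas phase that comes to 45.1 kcal/mol. On the height of the climb, the blind forecast of 38.0 kcal/mol for the barrier in electronic energy above the reactant at its lowest located minimum at ωB97M-V/def2-TZVP//B3LYP-D3(BJ)/def2-SVP in the gas phase was 7.1 kcal/mol too low.

Is that the only number you can quote for this saddle point? There are others. Start with the vibrations: going from electronic energy to electronic energy with zero-point energy at B3LYP-D3(BJ)/def2-SVP in the gas phase lowers the barrier, counted from the reactant at its lowest located minimum, by 3.5 kcal/mol. Next comes the enthalpy. The enthalpy of activation is the difference in enthalpy between the saddle point and the reactant, that is, the electronic energy gap with zero-point and thermal terms added on both sides. Here going from electronic energy to enthalpy at B3LYP-D3(BJ)/def2-SVP in the gas phase lowers the barrier, counted from the reactant at its lowest located minimum, by 3.8 kcal/mol. Moving on to the free energy, you have a barrier in free energy (harmonic, 1 atm) above the reactant at its lowest located minimum at ωB97M-V/def2-TZVP//B3LYP-D3(BJ)/def2-SVP in the gas phase that comes to 41.9 kcal/mol. With the low modes treated differently, the same saddle point shows a barrier in free energy (low modes after Grimme, 1 atm) above the reactant at its lowest located minimum at ωB97M-V/def2-TZVP//B3LYP-D3(BJ)/def2-SVP in the gas phase that comes to 41.9 kcal/mol. Change the standard state as well and you read a barrier in free energy (low modes after Grimme, 1 M) above the reactant at its lowest located minimum at ωB97M-V/def2-TZVP//B3LYP-D3(BJ)/def2-SVP in the gas phase that comes to 41.9 kcal/mol.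

What about the two sides of the equation? The blind forecast of 2.0 kcal/mol for the reaction energy in electronic energy between the separate, relaxed molecules of the two sides at ωB97M-V/def2-TZVP//B3LYP-D3(BJ)/def2-SVP in the gas phase was 1.3 kcal/mol too high, which counts as a hit.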